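The forecaster's first thought on seeing `FC(F)(F)c1cccc([N:3]=[N+:9]=[N-:7])c1.COC(=O)C[C:2]#[CH:8]>>COC(=O)C[c:2]1[n:3](-c2cccc(C(F)(F)F)c2)[n:9][n:7][cH:8]1` was that the ester group, held off from the triple bond by a methylene, would disturb the alkyne only weakly. The step drawn here, read from left to right, is a 1,3-dipolar cycloaddition of an azide to an alkyne. Partner A is `[N-:7]=[N+:9]=[N:3]c1cccc(C(F)(F)F)c1`, which bears N3, N7 and N9, and partner B is `[CH:8]#[C:2]CC(=O)OC`, which bears C2 and C8.

What can be read off the drawing alone? N3 carries the aryl ring, whose trifluoromethyl group stands meta to the azide; C2 carries the side chain with the ester, and C8 carries the terminal hydrogen. Two bonds form, N3-C2 and N7-C8. The product holds a five-membered ring of three nitrogens and two carbons.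

The forecaster reasoned that the trifluoromethyl group would lower the orbitals of partner A somewhat. It concluded that the pair would lack a strong match of orbitals. The barrier should then be that of an unactivated pair, and the approach of N3 to the substituted carbon C2 should push it slightly upward. The forecaster mistook N7 for the more nucleophilic end of the azide, which is in fact the substituted nitrogen N3, and reasoned that C8 would be the least hindered alkyne carbon. N7-C8 should therefore be the shorter contact at the transition state, and N3-C2 should be the longer one. The forecaster pictured a moderately bent alkyne and judged the transition state central along the path.

Each of these claims needs a number, and each number needs a stated footing. The level is ωB97M-V/def2-TZVP//B3LYP-D3(BJ)/def2-SVP in the gas phase, the energies are given in electronic energy and a barrier is counted from the separated molecules, unless something else is named. Is there a genuine saddle point between the two sides? The calculation locates one with a single imaginary frequency of 427i cm-1, and along the path the bonds change in one stage.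

Which pairing of frontier orbitals lies closer? The gap from the HOMO of partner A to the LUMO of partner B at B3LYP-D3(BJ)/def2-SVP, 6.8 eV, is larger than the gap from the HOMO of partner B to the LUMO of partner A at B3LYP-D3(BJ)/def2-SVP, 5.9 eV. What does reaching the saddle point cost each partner, and what comes back once they interact? The 20.3 kcal/mol of electronic energy to distort partner A, the 8.4 kcal/mol of electronic energy to distort partner B and the electronic interaction energy of -20.1 kcal/mol between them add up to the barrier of 8.6 kcal/mol in electronic energy above the separated molecules at B3LYP-D3(BJ)/def2-SVP in the gas phase. And what of the height itself, method by method? The barrier in electronic energy above the separated molecules in the gas phase, always with the saddle point and the minima on both sides as optimised at B3LYP-D3(BJ)/def2-SVP, comes to 8.6 kcal/mol at B3LYP-D3(BJ)/def2-SVP, 15.7 kcal/mol at M06-2X/6-311+G(d,p), 15.4 kcal/mol at ωB97X-D/6-311+G(d,p), 18.5 kcal/mol at ωB97X-D/def2-TZVP and 16.0 kcal/mol at ωB97M-V/def2-TZVP. The blind forecast of 26.0 kcal/mol for the barrier in electronic energy above the separated molecules at ωB97M-V/def2-TZVP//B3LYP-D3(BJ)/def2-SVP in the gas phase proved 10.0 kcal/mol too high.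

Next comes the geometry, where two distances have to be known. The optimised structure has an N3-C2 distance of 2.27 Å at the transition state. The forecast of 2.30 Å for N3-C2 proved 0.03 Å too long, which counts as a hit. The other new bond shows an N7-C8 distance of 2.08 Å. The forecast of 2.15 Å for N7-C8 proved 0.07 Å too long, which counts as a hit. What are these contacts to be held against? The product end of the path has an N3-C2 distance of 1.37 Å at the product end of the path and an N7-C8 distance of 1.36 Å.

A distance alone leaves open how much bonding is present, so a second measure is needed. By bond order is meant the Wiberg bond order in the IAO basis, by charge the IAO charge, at B3LYP-D3(BJ)/def2-SVP. The saddle point has a bond order of 0.24 for N3-C2 at the transition state and a bond order of 0.35 for N7-C8. Inside the partners, the same structure has a bond order of 2.11 for N9-N7 and a bond order of 2.52 for C2-C8. Has charge passed between the two molecules by then? Partner A has taken up 0.05 e of charge at the transition state, and partner B has given up 0.05 e of charge at the transition state. What does the motion across the saddle point consist of? Of the stretching of the two forming bonds in the imaginary mode, N3-C2 makes up 34%, and of the stretching of the two forming bonds in the imaginary mode, N7-C8 makes up 66%.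

One question remains: how much of its change has each forming bond made? N3-C2 has made 20% of its change in bond order at the transition state, and N7-C8 has made 26% of its change in bond order. On average the two forming bonds stand at 23% of their change in bond order, with a synchronicity of 0.86 at the transition state. Where on the path does that put the saddle point? The blind forecast that the transition state would be central does not hold: the transition state is early.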